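Which bonds have to be made, and which broken, in `C[C:4](C)=[S+:1][O-:7].O=C/[CH:3]=[CH:6]/C(F)(F)F>>C[C:4]1(C)[S:1][O:7][C@H:6](C(F)(F)F)[C@H:3]1C=O`?

As drawn, from left to right, this step is a 1,3-dipolar cycloaddition of a sulfine (a thiocarbonyl oxide) to an alkene.

C4-C3 and O7-C6 are the two new bonds on the product side. C4-S1 drops to a single bond, and C3-C6 drops to a single bond. As drawn, no pair of bonded atoms comes apart.

What are the molecules on the left? The sulfine is `C[C:4](C)=[S+:1][O-:7]`. Its carbon C4 carries two methyl groups and is double-bonded to S1. S1 bears the formal positive charge, and O7, bonded to S1, bears the formal negative charge. The alkene is `O=C/[CH:3]=[CH:6]/C(F)(F)F`, with C3 and C6 as its double-bonded carbons. C3 carries the formyl group and C6 the trifluoromethyl group, each beside one hydrogen, and these groups are drawn trans across the double bond.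

What stands on the right? The product is one neutral molecule, `C[C:4]1(C)[S:1][O:7][C@H:6](C(F)(F)F)[C@H:3]1C=O`. It is a five-membered ring of one sulfur, one oxygen and three carbons. In it S1 is bonded to O7, O7 to C6, C6 to C3, and C3 to C4, which closes back on S1. C3 and C6 are stereocentres, each with its configuration given in the drawing.

A reaction energy is the difference between the separate, relaxed molecules of the two sides; the energies are electronic, in the gas phase; only the level of the energy changes: the geometries are those of B3LYP-D3(BJ)/def2-SVP.

This step's reaction energy reads -37.1 kcal/mol at B3LYP-D3(BJ)/def2-SVP and -30.2 kcal/mol at ωB97M-V/def2-TZVP; the shift is +6.9 kcal/mol.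

Over 512 counted steps of this class, shifts run from +6.5 kcal/mol to +9.6 kcal/mol in eight cases of ten, with a median of +8.1 kcal/mol; this step is among those counted and lies inside that span.

On a further step of the class, the class's rule gives its reaction energy at ωB97M-V/def2-TZVP as the one at B3LYP-D3(BJ)/def2-SVP plus 8.1 kcal/mol, allowing 1.6 kcal/mol, that span's farthest reach from its median; that margin is on the change of level alone.

For this step the rule yields -37.1 kcal/mol plus 8.1 kcal/mol, that is -29.0 kcal/mol, where ωB97M-V/def2-TZVP gives -30.2 kcal/mol, 1.2 kcal/mol away, inside the margin.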